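Which bonds does the step `C[C:5]1=[CH:10][C@H:7]2[CH2:1][CH2:6][C@@H:3]1[C:2](C#N)=[C:4]2C>>C[c:5]1[cH:3][c:2](C#N)[c:4](C)[cH:7][cH:10]1.[CH2:6]=[CH2:1]` break and make, and what stands on each side of it?

As drawn, from left to right, this step is a retro-Diels-Alder loss of an alkene from a bicyclooctadiene to an arene.

C7-C1 and C3-C6 are the two bonds that break. No bond forms between atoms that stand apart in the reactant. C6-C1 rises to a double bond, and C1 and C6, the two methylene carbons of the reactant, leave as ethene, one of the two products. The reactant is a bicyclic diene with C7 and C3 as its bridgeheads, each carrying one hydrogen. Three bridges join them: the saturated C1 and C6, the pair C10 and C5 with a double bond, and the pair C4 and C2 with a double bond. C5 bears a methyl group and C10 a hydrogen; C4 bears a methyl group and C2 a cyano group. The other product is a dimethylbenzonitrile, with a six-membered ring of C5, C3, C2, C4, C7 and C10. C7-C10, C7-C4, C5-C3 and C3-C2 are single in the reactant and gain double-bond character in this arene. C10-C5 and C2-C4, drawn double in the reactant, stand as ring bonds of the arene. Its two methyl groups lie opposite each other across the ring, and the cyano group on C2 stands next to the methyl group on C4.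

Both levels are run on one set of geometries, from B3LYP-D3(BJ)/def2-SVP; each reaction energy is taken between the separate, relaxed molecules of the two sides; electronic energies in the gas phase are used throughout. For this step the calculation gives a reaction energy of 3.9 kcal/mol at B3LYP-D3(BJ)/def2-SVP and of -2.5 kcal/mol at B3LYP-D3(BJ)/def2-TZVP, a shift of -6.4 kcal/mol; the reaction energy's sign turns between the two levels. Among the 149 steps counted for this class, the median shift is -6.1 kcal/mol and eight of ten fall between -6.6 kcal/mol and -5.8 kcal/mol; this step is among those counted and lies inside that span. For a further step of this class, the reaction energy at B3LYP-D3(BJ)/def2-TZVP is estimated as the one at B3LYP-D3(BJ)/def2-SVP less 6.1 kcal/mol; 0.5 kcal/mol is the margin, as far as that span reaches from the median; such a margin covers the move from one level to the other and says nothing of the error left at the second. For this step the rule yields 3.9 kcal/mol less 6.1 kcal/mol, that is -2.2 kcal/mol; the calculation at B3LYP-D3(BJ)/def2-TZVP has -2.5 kcal/mol, a gap of 0.3 kcal/mol, inside the margin. B3LYP-D3(BJ)/def2-TZVP puts this step's reaction energy too low: on the same geometries ωB97M-V/def2-TZVP gives +6.6 kcal/mol. In electronic energy the step is therefore uphill, not downhill.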